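`CC(=O)[C:4]#[N+:7][O-:3].CC[CH:8]=[S:1]`

The ring in which the bonds change has five atoms, C4, N7, O3, C8 and S1, and they come from the two molecules of `CC(=O)[C:4]#[N+:7][O-:3].CC[CH:8]=[S:1]>>CC[C@H:8]1[O:3][N:7]=[C:4](C(C)=O)[S:1]1`. One molecule contributes the chain C4, N7 and O3: C4 is triply bonded to N7, N7 bears a positive formal charge, and O3, singly bonded to N7, bears a negative one. An acetyl group stands on C4, bonded through its carbonyl carbon. The other molecule is propanethial, which contributes C8 and S1, joined by a double bond. C8 carries an ethyl group and one hydrogen. In the same step S1 bonds to C4 and O3 bonds to C8: the new bonds C4-S1 and O3-C8 form, C4-N7 drops to a double bond, S1-C8 drops to a single bond, and the formal charges on N7 and O3 disappear. The product holds a new ring of five atoms, in which C8 now bears both O3 and S1 and is a stereocentre, while C4 bears S1 in addition to the acetyl group. As drawn, this reaction is a 1,3-dipolar cycloaddition of a nitrile oxide to a thiocarbonyl group; a card (a summary in numbers, counted over reactions of one class) of that class is counted over 34 such reactions that we have computed ourselves; without exception they pair a nitrile oxide with thioformaldehyde, a thioaldehyde whose thioformyl group stands on a saturated carbon or an aromatic ring, or a thioketone; their size: 5 to 10 non-hydrogen atoms in all. A barrier counts from the separated molecules; all energies are electronic, at ωB97M-V/def2-TZVP//B3LYP-D3(BJ)/def2-SVP in the gas phase. The barriers on the card centre on a median of 2.5 kcal/mol and, for eight of ten, stay between 0.9 kcal/mol and 5.2 kcal/mol. As an estimate for a member left out, the median of the others has a mean absolute error of 1.2 kcal/mol; for 79% of the members it lies within two kcal/mol. Left out in its turn, this reaction is given 2.6 kcal/mol. For this reaction the calculation gives a barrier of 2.5 kcal/mol. Against the card's middle eight tenths this barrier lies inside the span. The estimate is 0.1 kcal/mol too high; this miss is smaller than the card's mean error, 1.2 kcal/mol. At the saddle point, the card has C4-S1 between 2.45 Å and 2.55 Å in eight of ten reactions and estimates 2.49 Å; calculated: 2.46 Å; the card has O3-C8 between 2.28 Å and 2.46 Å in eight of ten reactions and estimates 2.36 Å; calculated: 2.36 Å.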